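`O=c1o[cH:9][cH:6][cH:8][cH:1]1.CC(C)[C:4](C)=[CH2:3]>>CC(C)[C@:4]1(C)[C@@H:9]2OC(=O)[C@@H:1]([CH:8]=[CH:6]2)[CH2:3]1`

`O=c1o[cH:9][cH:6][cH:8][cH:1]1.C[C:4](C)=[CH2:3]>>C[C:4]1(C)[C@H:9]2OC(=O)[C@H:1]([CH:8]=[CH:6]2)[CH2:3]1`

As drawn, from left to right, either reaction is a Diels-Alder reaction of a 2-pyrone with an alkene.

The single change between the two structures lies on C4 of the alkene: in the isopropyl member C4 bears a methyl group and an isopropyl group, and in the methyl member it bears two methyl groups. The varied group therefore stands directly on an atom that takes up a new bond. The other alkene carbon, C3, is a methylene end in both reactions. The diene partner is one molecule for both, a six-membered unsaturated lactone: the ring oxygen is bonded to the carbonyl carbon and to C9, and the chain C9, C6, C8, C1 leads back to the carbonyl carbon. Two bonds form, C1-C3 and C9-C4. C3-C4 drops to a single bond, as do C1-C8 and C6-C9, and C8-C6 rises to a double bond. Each product is a bridged bicyclic lactone with C1 and C9 as bridgeheads, linked by three two-atom bridges: the lactone unit, C8-C6 and C3-C4. In the isopropyl member's product C4 is a stereocentre; in the methyl member's product C4 carries two identical groups.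

Which barrier is the lower is said only for gaps over 1.0 kcal/mol; every barrier below is computed at B3LYP-D3(BJ)/def2-SVP in the gas phase; both members' barriers are counted from the separated molecules; no structure is optimised anew for the other kind of energy: geometries and harmonic frequencies are those of B3LYP-D3(BJ)/def2-SVP; the free energies are for 298.15 K, each molecule taken as an ideal gas at 1 atm; the free energy, unlike the electronic energy, counts that two separate molecules give up free motion to reach one saddle point.

The barriers in electronic energy are 19.3 kcal/mol for the isopropyl member and 18.5 kcal/mol for the methyl member; the gap, 0.8 kcal/mol, is too close to call.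

In free energy the barrier is 35.1 kcal/mol for the isopropyl member and 33.3 kcal/mol for the methyl member; between the two lies a gap of 1.8 kcal/mol, the methyl member being the lower.

The barriers move by +15.8 kcal/mol for the isopropyl member and by +14.8 kcal/mol for the methyl member between electronic energy and free energy; the methyl member's barrier less the isopropyl member's makes a gap of -0.8 kcal/mol before the change and of -1.8 kcal/mol after, a move of 1.0 kcal/mol.

Taking the counted pairs of the class together, 178 pairs of 125 reactions, the sizes of the moves have these medians: 15.0 kcal/mol for a barrier, 0.4 kcal/mol for a gap; for eight of ten gaps the move is 0.7 kcal/mol or less; among the 128 pairs with a called gap in electronic energy the order is the same in free energy for 116, the other way round for 1 and too close to call for 11; the count takes in this pair too.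

With a further pair of the class in view, the gap in free energy is usually found within 0.7 kcal/mol of the gap in electronic energy; against a gap's 0.4 kcal/mol, a barrier's own median move is 15.0 kcal/mol: twice as much or more; what is counted is what the change of the kind of energy does to a pair's gap, not the error of the harmonic treatment.

With 1.0 kcal/mol, the move of this pair's gap lies beyond the allowance of 0.7 kcal/mol; the order of the two is too close to call in electronic energy and called in free energy, with the methyl member the lower.

How often such an estimate holds was counted on some computed cases of the class; for further cases it may hold less often.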